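How high is the barrier of this step, and which of its many numbers deserves that name?

Start with the step as drawn: `CC(C)(C)[N+:6](=[CH2:9])[O-:4].N#CC[C:5]#[CH:1]>>CC(C)(C)[N:6]1[CH2:9][CH:1]=[C:5](CC#N)[O:4]1`. N6 carries a tert-butyl group and is bonded to O4, with a formal positive charge on N6 and a formal negative charge on O4. C9, at the other end of the nitrone, carries two hydrogens and no other group. On the alkyne, C1 is the terminal carbon with its one hydrogen, and C5 bears the cyanomethyl group.

The step drawn here, read from left to right, is a 1,3-dipolar cycloaddition of a nitrone to an alkyne.

Two bonds form, C9-C1 and O4-C5, and the ring they close holds N6, C9, C1, C5 and O4. C9-N6 drops to a single bond. C1-C5 is drawn triple in the alkyne and double in the ring.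

What would one expect from these structures alone? The forecaster reasoned that the unsubstituted C9 should be a comparatively reactive end of the dipole. It expected the cyano group to activate the alkyne weakly, with the methylene insulating it. The forecaster judged that the tert-butyl group would raise the barrier slightly. For the overall energy, the forecaster reasoned that two pi bonds should become a carbon-carbon and a carbon-oxygen bond. It expected the step to run downhill, with the alkyne going in as a high-energy pi system.

Now for the energies, and one convention comes ahead of them: here the level is ωB97M-V/def2-TZVP//B3LYP-D3(BJ)/def2-SVP in the gas phase, energies are told in electronic energy and a barrier is measured from the separated molecules, save where something else is named. The calculation finds a barrier that comes to 9.1 kcal/mol in electronic energy above the separated molecules at ωB97M-V/def2-TZVP//B3LYP-D3(BJ)/def2-SVP in the gas phase. The blind forecast of 14.0 kcal/mol for the barrier in electronic energy above the separated molecules at ωB97M-V/def2-TZVP//B3LYP-D3(BJ)/def2-SVP in the gas phase lies 4.9 kcal/mol over the calculated value.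

That is one number for this saddle point, and the kind of energy can change it. Zero-point energy comes in first, with a barrier that comes to 10.3 kcal/mol in electronic energy with zero-point energy above the separated molecules at ωB97M-V/def2-TZVP//B3LYP-D3(BJ)/def2-SVP in the gas phase. Enthalpy then brings a barrier that comes to 9.8 kcal/mol in enthalpy above the separated molecules at ωB97M-V/def2-TZVP//B3LYP-D3(BJ)/def2-SVP in the gas phase.

The free energy of activation is the difference in Gibbs free energy between the saddle point and the separated reactants at a chosen temperature and standard state. For this step the calculation arrives at a barrier that comes to 22.9 kcal/mol in free energy (harmonic, 1 atm) above the separated molecules at ωB97M-V/def2-TZVP//B3LYP-D3(BJ)/def2-SVP in the gas phase. With the low modes handled apart, the saddle point carries a barrier that comes to 23.7 kcal/mol in free energy (low modes after Grimme, 1 atm) above the separated molecules at ωB97M-V/def2-TZVP//B3LYP-D3(BJ)/def2-SVP in the gas phase. A change of standard state brings a barrier that comes to 21.0 kcal/mol in free energy (harmonic, 1 M) above the separated molecules at ωB97M-V/def2-TZVP//B3LYP-D3(BJ)/def2-SVP in the gas phase. Both changes at once bring a barrier that comes to 21.8 kcal/mol in free energy (low modes after Grimme, 1 M) above the separated molecules at ωB97M-V/def2-TZVP//B3LYP-D3(BJ)/def2-SVP in the gas phase.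

The method can change as well, while the structures stay put. Keeping the structures of the saddle point and of the minima on both sides as B3LYP-D3(BJ)/def2-SVP gave them, the barrier in electronic energy above the separated molecules in the gas phase is 4.1 kcal/mol at B3LYP-D3(BJ)/def2-SVP, 8.6 kcal/mol at M06-2X/6-311+G(d,p), 5.8 kcal/mol at M06-2X/6-31G(d), 10.2 kcal/mol at M06-2X/def2-TZVP and 9.1 kcal/mol at ωB97M-V/def2-TZVP. Set against the level that produced the geometries, going from B3LYP-D3(BJ)/def2-SVP to M06-2X/6-31G(d)//B3LYP-D3(BJ)/def2-SVP, in electronic energy in the gas phase, raises the barrier, counted from the separated molecules, by 1.7 kcal/mol. On the same footing, going from B3LYP-D3(BJ)/def2-SVP to M06-2X/6-311+G(d,p)//B3LYP-D3(BJ)/def2-SVP, in electronic energy in the gas phase, raises the barrier, counted from the separated molecules, by 4.5 kcal/mol. Likewise, going from B3LYP-D3(BJ)/def2-SVP to M06-2X/def2-TZVP//B3LYP-D3(BJ)/def2-SVP, in electronic energy in the gas phase, raises the barrier, counted from the separated molecules, by 6.1 kcal/mol.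

Beyond the saddle point lies the product.

The step ends with a -46.1 kcal/mol reaction energy in electronic energy between the minima at the two ends of the path at ωB97M-V/def2-TZVP//B3LYP-D3(BJ)/def2-SVP in the gas phase. It also shows a -43.6 kcal/mol reaction energy in electronic energy between the minima at the two ends of the path at B3LYP-D3(BJ)/def2-SVP in the gas phase. It further shows a -54.0 kcal/mol reaction energy in electronic energy between the separate, relaxed molecules of the two sides at ωB97M-V/def2-TZVP//B3LYP-D3(BJ)/def2-SVP in the gas phase. The blind forecast of -36.0 kcal/mol for the reaction energy in electronic energy between the separate, relaxed molecules of the two sides at ωB97M-V/def2-TZVP//B3LYP-D3(BJ)/def2-SVP in the gas phase lies 18.0 kcal/mol over the calculated value.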